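Start with what stays put: every bond and every ring is the same on both sides of this step. Here is the molecule: `N1(C)[C@H](c2ccc(Nc3c(n(C)cc(-c4cc[cH:7][c:6](c4Cl)[NH:4][C:8]([c:2]4sc5CCCCc5[cH:1]4)=[O:5])n3)=O)cc2)C(=O)N(C)CC1`. The moving part is C8-N4, the bond from the carbonyl carbon to the amide nitrogen. No bond forms or breaks: this is a rotation around the carbon-nitrogen bond in an N-aryl amide. On the carbon side of that axis sits C2, a thiophene carbon, and the thiophene is fused to a six-membered ring; on the nitrogen side sit H4 and C6, a carbon of a benzene ring with a chlorine on the neighbouring ring atom. Both geometries and energies rest on OrbMol v2 (a neural network potential). Before any energy, hear the forecast, made from the drawing alone.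

The forecaster began with the start: C6 lay beside O5 and H4 pointed away, and that arrangement looked well stabilised, with H4 leaning toward the ring chlorine, the ring hydrogen on C7 touching O5 and the thiophene sulfur sitting near the carbonyl group. Turning the axis broke the overlap between the nitrogen lone pair and the carbonyl, a heavy cost in a simple secondary amide. Here the forecaster judged it smaller, as the aryl ring drew on the lone pair and could conjugate more strongly once the amide resonance was gone, while the electron-rich thiophene competed with the nitrogen by donating into the carbonyl. The ortho chlorine added strain to the start but lost its contact with H4 during the turn, and the forecaster let those effects cancel. The end form put the twisted chloroaryl ring beside the thiophene, with crowding, an unfavourable dipole arrangement and none of the earlier contacts, and the forecaster placed it above the start. At the saddle the forecaster saw C8-N4 losing its double-bond character and reaching almost a single bond.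

What did the calculation find? C6 and H4 trade places: C6 is on the side of O5 in the first minimum, H4 in the second minimum. In the first minimum the torsion O5-C8-N4-H4 is about 170°, at the transition state 69°, in the second minimum about 10°. The dihedral angle O5-C8-N4-C6 reads -64° in the transition state, against about 0° in the first minimum and about -155° in the second minimum. At the saddle point both groups on N4 lean toward O5, one on each face of the carbonyl plane. And the axis itself? C8-N4 moves from 1.37 Å in the first minimum to 1.45 Å at the saddle and to 1.38 Å in the second minimum. C8-O5 is 1.22 Å in the first minimum, 1.20 Å in the transition structure and 1.22 Å in the second minimum. How does the nitrogen respond? At the transition state the angle sum at N4 comes to about 345°; it is 360° in the first minimum and 359° in the second minimum. A turn about C6-N4 comes with the motion. The departure from flat about C6-N4 is about 10° in the first minimum, about 30° in the transition state and about 40° in the second minimum. The group joined through C8-C2 turns as well. The twist about C8-C2 (zero when flat) is about 15° in the first minimum, about 0° in the transition state and about 25° in the second minimum. Only one of the two paths over the top was calculated.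

Now the energies. Values are gas-phase electronic energy, measured from the first minimum. The turn takes a climb of 12.3 kcal/mol to the saddle point. The barrier belongs to one starting conformer. The step ends 4.5 kcal/mol above its start, which leaves 7.8 kcal/mol for the reverse step. The potential approximates ωB97M-V/def2-TZVPD. How did the forecast do? For the barrier the forecast came to 16.0 kcal/mol, 3.7 kcal/mol too high. The guess of 4.5 kcal/mol for end minus start met the computed value. For the axis at the saddle point the guess was 1.44 Å, 0.01 Å too short.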